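Let us put the step on the board and read it: `CCO[CH2:5][C:6][O:2]C>>CCO/[CH:5]=[CH:6]/[O:2]C`. On the left, C6 is the carbene carbon, with two bonds drawn to it, one to C5 and one to O2, and it bears no hydrogen. O2 carries a methyl group. The neighbour C5 is a methylene carbon: it holds two hydrogens, one of them H5, and an ethoxy group through that group's oxygen. Each of the two carbons in play therefore has an oxygen on it, the methoxy oxygen on C6 and the ethoxy oxygen on C5. On the right the same groups stay on the same carbons, C5 and C6 each carry one hydrogen, and H5 is the atom that has moved.

The step drawn here, read from left to right, is a 1,2-shift of hydrogen in a singlet carbene.

Now we count what changes in the drawing. H5-C6 forms, H5-C5 breaks, and C5-C6 rises to a double bond. C6-O2 is drawn as a single bond on both sides, and the ethyl and methyl ends keep their bonds as drawn. What we want from the calculation is a height for this shift and a place for its saddle point, and for that we fix our terms. The setting, unless another is named: electronic energy, B3LYP-D3(BJ)/def2-SVP, the gas phase, with a barrier measured from the minimum at the reactant end of the path. By bond order is meant the Wiberg bond order in the IAO basis, by charge the IAO charge.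

Our eye goes to H5, the one atom with two partners to watch, C5 and C6. What are its distances and bond orders to these two carbons at the middle of the stretch? 50% of the way along the stretch of the path in which the bonds change, the electronic energy at B3LYP-D3(BJ)/def2-SVP in the gas phase lies 15.3 kcal/mol above the minimum at the reactant end of the path; H5-C6 measures 1.37 Å (bond order 0.40), H5-C5 measures 1.31 Å (0.50).

We stay with H5 and ask about the saddle point itself. Where does the transition state lie? The transition state lies at 53% of the stretch of the path in which the bonds change. And how high does it stand above the carbene `CCO[CH2:5][C:6][O:2]C`? The calculation finds a 15.5 kcal/mol barrier in electronic energy above the minimum at the reactant end of the path at B3LYP-D3(BJ)/def2-SVP in the gas phase. Beside it stands a 16.9 kcal/mol barrier in electronic energy above the minimum at the reactant end of the path at ωB97M-V/def2-TZVP//B3LYP-D3(BJ)/def2-SVP in the gas phase. How much of the change in the two bonds at H5 is done at this saddle point? The two forming and breaking bonds have made 47% of their change in bond order at the transition state, on average: by that measure (under 40% early, over 60% late) it is central; where it lies on the way, in per cent of the stretch, is another measure. Along the path the bonds change in one stage.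

We turn to the other side of the saddle point, with H5 and C6 in view. Where does H5 stand on that side? 92% of the way along the stretch of the path in which the bonds change, the electronic energy at B3LYP-D3(BJ)/def2-SVP in the gas phase lies 6.6 kcal/mol below the minimum at the reactant end of the path; H5-C6 measures 1.14 Å (bond order 0.86), H5-C5 measures 1.74 Å (0.07).

From the point at 92% of that stretch the energy has 44.4 kcal/mol yet to fall to the minimum at the product end of the path. The calculation closes with a reaction energy that comes to -51.0 kcal/mol in electronic energy between the minima at the two ends of the path at B3LYP-D3(BJ)/def2-SVP in the gas phase.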